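The amino member is `[CH2:1]=[C:4](N)/[CH:5]=[CH:2]\N` and the methyl member is `[CH2:1]=[C:4](C)/[CH:5]=[CH:2]\N`. In each, the chain runs C1, C4, C5, C2, with a methylene end at C1 and an amino group on C2. The one change sits on C4, which carries an amino group in one member and a methyl group in the other. C4 is bonded to C1, and C1 gains a new bond; C4 itself gains no new neighbour.

Which bonds must change? C2-C1 forms. C4-C1 drops to a single bond, C5-C2 drops to a single bond, and C4-C5 rises to a double bond. The products, `NC1=C[C@@H](N)C1` and `CC1=CC(N)C1`, are rings of four carbons, with the varied group on the ring double bond.

What should the group on C4 do to the barrier? The forecaster mistakenly reasoned that an amino group on C4 would spread its lone pair over the whole open diene; that group is in fact cross-conjugated and donates only into the C4-C1 double bond. It reasoned that this supposed spreading would stabilise the reactant and that the transition state would have lost that extended conjugation. A methyl group on C4 was thought to give weak stabilisation that would change little along the path. The forecaster argued that two amino groups would compete for the same positions in the closing array. The forecaster concluded that the methyl member would have the lower barrier and that the gap would be of a size it named.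

Unless something else is named, an energy here is an electronic energy at ωB97M-V/def2-TZVP on geometries from B3LYP-D3(BJ)/def2-SVP in the gas phase, and a barrier is counted from the minimum at the reactant end of the path. Turning to the two members, the blind forecast that the methyl member would have the lower barrier does not hold: the barrier in electronic energy above the minimum at the reactant end of the path at ωB97M-V/def2-TZVP//B3LYP-D3(BJ)/def2-SVP in the gas phase for the methyl member, 56.7 kcal/mol, is higher than that for the amino member, 54.8 kcal/mol. The blind forecast of 2.0 kcal/mol for the gap by which the methyl member would lie below the other, both barriers taken in electronic energy above the minimum at the reactant end of the path at ωB97M-V/def2-TZVP//B3LYP-D3(BJ)/def2-SVP in the gas phase, came out 3.9 kcal/mol too large.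

What does the change on C4 do to the barrier, read from one member to the other? The barrier in electronic energy above the minimum at the reactant end of the path at ωB97M-V/def2-TZVP//B3LYP-D3(BJ)/def2-SVP in the gas phase of the amino member lies 1.9 kcal/mol below that of the methyl member.

Now the two transition states. The bond orders are of Wiberg's kind, in the IAO basis and the charges are IAO charges, at B3LYP-D3(BJ)/def2-SVP. The transition state is central in both members.

The bond to ask about is C2-C1, which closes the ring and ends at C1, the neighbour of C4. How long is it at the transition state? C2-C1 at the transition state of the methyl member, 2.20 Å, and that bond at the transition state of the amino member, 2.19 Å, are about the same.

Where does the step end? The reaction energy in electronic energy between the minima at the two ends of the path at ωB97M-V/def2-TZVP//B3LYP-D3(BJ)/def2-SVP in the gas phase for the methyl member, 11.8 kcal/mol, and that for the amino member, 11.7 kcal/mol, are about the same.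

That leaves the two ends of the forming bond. The computed structures show C2 with a charge of 0.02 e at the transition state of the methyl member and C2 with a charge of 0.04 e at the transition state of the amino member. At the other end, beside the varied group, the charge on C1 at the transition state of the methyl member, -0.32 e, is more positive than that at the transition state of the amino member, -0.37 e.

Does the charge on C1 go along with the barrier here?

In this pair the lower barrier in electronic energy above the minimum at the reactant end of the path at ωB97M-V/def2-TZVP//B3LYP-D3(BJ)/def2-SVP in the gas phase goes with the more negative charge on C1 at the transition state.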